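`Fc1cc(F)cc([C:9]2=[C:10](Cl)[C:6](=[O:7])[C:4](=[O:1])[O:5]2)c1>>[O+:1]#[C-:4].Fc1cc(F)cc([C:9](=[O:5])[C:10](Cl)=[C:6]=[O:7])c1`

`CC(C)[C:9]1=[C:10](Cl)[C:6](=[O:7])[C:4](=[O:1])[O:5]1>>CC(C)[C:9]([C:10](Cl)=[C:6]=[O:7])=[O:5].[C-:4]#[O+:1]`

Read from left to right, both reactions drawn here are of one class: each is a loss of carbon monoxide from a furan-2,3-dione to an alpha-oxoketene.

The single change between the two structures is the group on C9: a 3,5-difluorophenyl ring in the 3,5-difluorophenyl member and an isopropyl group in the isopropyl member. The rest of the two reactants is identical. Each is a five-membered ring of C9, C10, C6, C4 and O5. A double bond joins C9 and C10, and C10 carries chlorine. C6 carries the carbonyl oxygen O7, C4 carries the carbonyl oxygen O1, and O5 links C4 to C9. In the 3,5-difluorophenyl member, C9 is bonded to a benzene ring with a fluorine at each position meta to that bond. In the isopropyl member, C9 is bonded to a carbon bearing two methyl groups.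

In both reactions, O5-C4 and C4-C6 break, and no bond forms between atoms that were unbonded. The ring opens, and C4 departs with O1 as carbon monoxide, in which C4-O1 is a triple bond. O5-C9 rises to a double bond, giving a ketone at C9. C10-C9 drops to a single bond. C6-C10 rises to a double bond, giving the ketene unit of O7, C6 and C10. The organic product is an open chain in which C10 carries chlorine and links the ketene unit to the ketone carbon C9. The varied group stands on C9, which keeps all its neighbours, and next to O5, an atom of the breaking bond O5-C4.

The barriers are given in electronic energy, in the gas phase; no structure is optimised anew for either level: the geometries are those of B3LYP-D3(BJ)/def2-SVP; the two barriers have the same kind of zero: the reactant at its lowest located minimum; gaps of 1.0 kcal/mol or less are left uncalled.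

The 3,5-difluorophenyl member's barrier stands at 34.6 kcal/mol and the isopropyl member's at 30.7 kcal/mol at B3LYP-D3(BJ)/def2-SVP; the isopropyl member's is the lower by 3.9 kcal/mol.

For the 3,5-difluorophenyl member the barrier at B3LYP-D3(BJ)/def2-TZVP is 30.8 kcal/mol, for the isopropyl member it is 28.2 kcal/mol; the gap is 2.6 kcal/mol, and the lower barrier is the isopropyl member's.

Between B3LYP-D3(BJ)/def2-SVP and B3LYP-D3(BJ)/def2-TZVP the two barriers move by -3.8 kcal/mol (the 3,5-difluorophenyl member) and -2.5 kcal/mol (the isopropyl member): the gap (the isopropyl member's barrier less the 3,5-difluorophenyl member's) goes from -3.9 kcal/mol to -2.6 kcal/mol and so moves by 1.3 kcal/mol.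

Taking the counted pairs of the class together, 345 pairs of 238 reactions, the sizes of the moves have these medians: 3.4 kcal/mol for a barrier, 0.2 kcal/mol for a gap; for eight of ten gaps the move is 0.7 kcal/mol or less; counted over the 196 pairs whose gap is called at B3LYP-D3(BJ)/def2-SVP: the same order at B3LYP-D3(BJ)/def2-TZVP in 179, the other order in none, too close to call in 17; this pair is among those counted.

Should a further pair of this class come up, the estimate of the gap at B3LYP-D3(BJ)/def2-TZVP is the gap at B3LYP-D3(BJ)/def2-SVP, to within 0.7 kcal/mol in eight cases of ten; the barriers themselves move at least twice as far: 3.4 kcal/mol in the median against 0.2 kcal/mol; what is counted is what the change of level does to a pair's gap, not the error of either level.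

This pair's gap moves by 1.3 kcal/mol, beyond the allowance of 0.7 kcal/mol; and the order stands: the lower barrier is the isopropyl member's at B3LYP-D3(BJ)/def2-SVP and at B3LYP-D3(BJ)/def2-TZVP.

How often such an estimate holds was counted on some computed cases of the class; for further cases it may hold less often.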